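Which groups sit on or next to the reacting atoms in `C[C@H:3]1[C:5](=[O:4])[CH2:8][CH:6]=[C:1]1c1cc(F)cc(F)c1>>C/[CH:3]=[C:1](/c1cc(F)cc(F)c1)[CH:6]=[CH2:8].[C-:5]#[O+:4]`? The five-membered ring of the reactant runs through C3, C5, C8, C6 and C1 in that order. The carbonyl carbon C5 carries O4 and has two ring neighbours: C3, a stereocentre as drawn with a methyl group and one hydrogen, and C8, a methylene group. C8 is joined to C6, which bears one hydrogen, and C6 is doubly bonded to C1. C1 carries a phenyl ring with fluorine on both meta positions and closes the ring to C3.

The step drawn here, read from left to right, is a cheletropic loss of carbon monoxide from a cyclic ketone to a diene.

Which bonds break? Two: C3-C5 and C8-C5. Both ring bonds of C5 are lost, and C5 departs with O4 as carbon monoxide.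

Which bonds change their order as drawn? C3-C1 rises to a double bond, and C6-C8 rises to a double bond. C1-C6 drops to a single bond. C5-O4, a double bond in the ketone, is a triple bond in carbon monoxide.

What is new in the product? The ring is gone, and an open diene stands in its place. C3 is now an alkene carbon with its methyl group, and C8 is a terminal methylene end. Across C3-C1 the methyl group stands trans to the aryl group as drawn. C5 is now bonded to O4 alone.

Both barriers count from the reactant at its lowest located minimum, at B3LYP-D3(BJ)/def2-SVP, with geometries and harmonic frequencies of that level, as an ideal gas at 298.15 K and 1 atm; in this class one molecule passes through the saddle point. To the electronic barrier are added the changes in zero-point energy and thermal enthalpy and the entropy term, which is minus the temperature times the change in entropy. This step has an electronic barrier of 57.5 kcal/mol; in free energy it stands at 53.7 kcal/mol: a correction of -3.8 kcal/mol. A lone molecule gives up neither its translation nor much of its rotation on the way up, so the entropy term stays small: -1.5 kcal/mol. Four in five of 386 counted steps of the class show a correction from -3.6 kcal/mol to -2.4 kcal/mol, median -3.0 kcal/mol; this step's correction lies under that range. On a further step of the class take 3.0 kcal/mol off the electronic barrier and keep a margin of 0.6 kcal/mol: that held in at least four of five counted steps. Applied here the rule yields 54.5 kcal/mol, the calculation 53.7 kcal/mol; that leaves 0.8 kcal/mol, which is outside the margin.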